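`CO/[CH:8]=[CH:6]\[CH:5]=[CH2:1].N#C[C:3]#[CH:9]>>CO[C@@H:8]1[CH:6]=[CH:5][CH2:1][C:3](C#N)=[CH:9]1`

`Cl/[CH:8]=[CH:6]\[CH:5]=[CH2:1].N#C[C:3]#[CH:9]>>N#C[C:3]1=[CH:9][C@@H:8](Cl)[CH:6]=[CH:5][CH2:1]1`

Read from left to right, both reactions drawn here are of one class: each is a Diels-Alder reaction with an alkyne as the dienophile.

What stays the same in both reactions is the alkyne and the carbon skeleton of the diene. The alkyne is a three-carbon nitrile: C9 carries a hydrogen, and C3 carries the cyano group. The diene is a chain of four carbons, C1, C5, C6 and C8, with a methylene end at C1 and double bonds C1-C5 and C6-C8. In both reactions two bonds form, C1-C3 and C8-C9, and none breaks. C1-C5 and C6-C8 each drop to a single bond, C5-C6 rises to a double bond, and C3-C9 drops from a triple to a double bond. The one group that is changed sits on C8, an atom that gains a bond: the methoxy member has a methoxy group there, bonded through its oxygen, and the chloro member has a chlorine atom. Each product is a six-membered ring of C1, C3, C9, C8, C6 and C5, with double bonds C3-C9 and C5-C6. In it C1 is a ring methylene, C3 bears the cyano group, and C8 is a saturated ring carbon with one hydrogen, bearing the methoxy group in the methoxy member's product and the chlorine atom in the chloro member's product.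

All barriers here come from one level, B3LYP-D3(BJ)/def2-SVP, in the gas phase; both kinds of energy are computed on one set of geometries, optimised at B3LYP-D3(BJ)/def2-SVP, with the harmonic frequencies from there; a barrier means, for both members, the height above the separated molecules; at 1.0 kcal/mol or less a gap counts as too close to call; 298.15 K and 1 atm, ideal gas, are the conditions of the free energies; the free energy, unlike the electronic energy, counts that two separate molecules give up free motion to reach one saddle point.

In electronic energy one finds a barrier of 16.2 kcal/mol for the methoxy member and of 19.9 kcal/mol for the chloro member; the gap is 3.7 kcal/mol, and the lower barrier is the methoxy member's.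

The methoxy member's barrier stands at 29.6 kcal/mol and the chloro member's at 32.2 kcal/mol in free energy: the two lie 2.6 kcal/mol apart, and the methoxy member has the lower barrier.

Between electronic energy and free energy the two barriers move by +13.4 kcal/mol (the methoxy member) and +12.3 kcal/mol (the chloro member); the gap between the two, counted as the chloro member's barrier less the methoxy member's, changes from +3.7 kcal/mol to +2.6 kcal/mol, by 1.1 kcal/mol.

For the 97 pairs counted in this class, which 133 reactions make up, a barrier's move has a median size of 12.4 kcal/mol, a gap's move one of 0.3 kcal/mol, and eight of ten gaps move by no more than 0.7 kcal/mol; where the gap is called in electronic energy, in 62 pairs, the order holds in free energy in 57, turns in none and is too close to call in 5; the count takes in this pair too.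

Should a further pair of this class come up, the gap in free energy is estimated as the gap in electronic energy, plus or minus 0.7 kcal/mol in eight cases of ten; the barriers themselves move at least twice as far: 12.4 kcal/mol in the median against 0.3 kcal/mol; the 0.7 kcal/mol comes from the spread of the gaps' moves and says nothing of the error of the harmonic treatment.

Here the gap moves by 1.1 kcal/mol, which is beyond the allowance of 0.7 kcal/mol; the pair's order holds: the methoxy member has the lower barrier in electronic energy and in free energy.

How often such an estimate holds was counted on some computed cases of the class; for further cases it may hold less often.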